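The forecaster thought this step would be a hard one from the first look at the structures. The step as drawn is `[H]/[N:9]=[CH:7]/[CH2:5]O.[H][H]>>O[CH2:5][CH2:7][NH2:9]`. Partner A is `[H][H]`, which bears Ha and Hb, and partner B is `[H]/[N:9]=[CH:7]/[CH2:5]O`, which bears C5, C7, H5 and N9. Partner B carries a carbon-nitrogen double bond between C7 and N9, and C5, the carbon next door to C7, bears a hydroxyl group and H5. Partner A has nothing but its one bond, Ha-Hb. Following the labels, Hb ends on N9, Ha ends on C5, and H5 moves from C5 to C7. Three bonds form, C5-Ha, N9-Hb and C7-H5, and two break, Ha-Hb and C5-H5, while C7-N9 drops to a single bond. Nothing happens to the carbon-carbon link or to the carbon-oxygen bond. The reacting atoms form a ring of six atoms at the transition state.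

The forecaster reasoned that Ha-Hb would be hard to split because it was strong and nonpolar. It reasoned that the forming bonds would line up poorly with it. The forecaster expected H5 to have an awkward seat between two carbons. It thought the hydroxyl group on C5 should give some help as H5 left as a hydride. It thought the nitrogen lone pair should accept Hb as a proton. The forecaster pictured a process with some polar character. The forecaster expected the climb to stay hard all the same.

The forecaster reasoned that the whole hydrogenation would release energy. It reasoned that the saddle point would need Ha-Hb largely broken and the hydride well into its migration. The forecaster concluded that the transition state should sit centrally on the path. The forecaster judged that C5-Ha would be partly formed there. It expected H5 to sit roughly evenly between C5 and C7.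

Now to the calculation, and to the question of how high the climb is. The level is ωB97M-V/def2-TZVP//B3LYP-D3(BJ)/def2-SVP in the gas phase and the energies are given in electronic energy, unless something else is named; a barrier is counted from the separated molecules. With the saddle point and the minima on both sides kept as optimised at B3LYP-D3(BJ)/def2-SVP, the barrier in electronic energy above the separated molecules in the gas phase comes to 71.1 kcal/mol at B3LYP-D3(BJ)/def2-SVP, 78.5 kcal/mol at M06-2X/def2-TZVP and 77.1 kcal/mol at ωB97M-V/def2-TZVP. The blind forecast of 92.0 kcal/mol for the barrier in electronic energy above the separated molecules at ωB97M-V/def2-TZVP//B3LYP-D3(BJ)/def2-SVP in the gas phase came out 14.9 kcal/mol too high.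

What does the climb cost each molecule? The electronic distortion energy of partner A at B3LYP-D3(BJ)/def2-SVP in the gas phase, 2.5 kcal/mol, is smaller than that of partner B, 78.6 kcal/mol. Once the two distorted partners meet, the calculation has an electronic interaction energy of -10.0 kcal/mol between the two distorted partners at the transition state at B3LYP-D3(BJ)/def2-SVP in the gas phase.

Now the geometry of the saddle point, one hydrogen at a time. For the hydrogen landing on C5, set C5-Ha measuring 1.11 Å at the product end of the path beside C5-Ha measuring 2.18 Å at the transition state. The forecast of 1.40 Å for C5-Ha came out 0.78 Å too short. Next is H5, which gives C7-H5 measuring 1.10 Å at the product end of the path and C7-H5 measuring 1.19 Å at the transition state. The forecast of 1.35 Å for C7-H5 came out 0.16 Å too long.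

The other three moving bonds complete the set of lengths. The bond of partner A starts from Ha-Hb measuring 0.76 Å at the reactant end of the path and stands at Ha-Hb measuring 0.85 Å at the transition state. The old bond on C5 starts from C5-H5 measuring 1.11 Å at the reactant end of the path and stands at C5-H5 measuring 1.66 Å at the transition state. H5 thus sits nearer to C7 than to C5, less evenly than the forecaster expected. The hydrogen heading for nitrogen gives N9-Hb measuring 1.02 Å at the product end of the path and N9-Hb measuring 1.67 Å at the transition state.

How far has each bond come? Charges are IAO charges and bond orders are Wiberg bond orders in the IAO basis, at B3LYP-D3(BJ)/def2-SVP. Among the forming bonds, the bond order of C7-H5 at the transition state, 0.66, is larger than that of N9-Hb, 0.21, and the bond order of N9-Hb at the transition state, 0.21, is larger than that of C5-Ha, 0.13. Among the breaking bonds, the bond order of Ha-Hb at the transition state, 0.76, is larger than that of C5-H5, 0.22. The link between carbon and nitrogen shows a C7-N9 bond order of 1.30 at the transition state.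

Counted as progress, C7-H5 has covered 70% of the way to its product bond order, and C5-H5 has covered 76% of the way to its product bond order. On the side of the incoming hydrogens, C5-Ha has covered 13% of the way to its product bond order, and N9-Hb has covered 21% of the way to its product bond order. For the bond of partner A, Ha-Hb has covered 22% of the way to its product bond order. Ha-Hb is thus less broken at the saddle point than the forecaster expected. Along the path C5-H5 changes before Ha-Hb, and along the path C7-H5 changes before Ha-Hb. The path runs in one stage.

That leaves the place of the saddle point on the path. The several forming and breaking bonds have made 40% of their change in bond order on average at the transition state, with a synchronicity of 0.60 at the transition state. The blind forecast that the transition state would be central holds: the transition state is central.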